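`C[Si:7]Cl.COc1ccccc1[SiH3:3]`

Silicon Si7 in `C[Si:7]Cl` carries only a methyl group and a chlorine atom. Si3 in `COc1ccccc1[SiH3:3]` carries three hydrogens, H3 among them, and a benzene ring with a methoxy group on the carbon next to the one bearing Si3. The step as drawn is `C[Si:7]Cl.COc1ccccc1[SiH3:3]>>COc1ccccc1[SiH2:3][Si@H:7](C)Cl`. As drawn, from left to right, this step is an insertion of a silylene into the Si-H bond of a hydrosilane. The silylene in this step bears a chlorine atom on its silicon. Si7-Si3 forms, Si7-H3 forms and Si3-H3 breaks.

The forecaster reasoned that chlorine donation into the empty p orbital of Si7 would stabilise this reactant and make it less eager than a bare silylene. It thought that the barrier would therefore stand above that of a bare silylene. The forecaster assumed a weak, polarizable silicon-hydrogen bond in the partner, and that bond should ease the insertion. The forecaster argued that weak donation from the methoxy oxygen to Si7 could trim the barrier slightly. The forecaster reasoned that trading one silicon-hydrogen bond for a silicon-hydrogen bond plus a new silicon-silicon bond would be strongly exothermic. It expected the stabilised reactant to reduce that release somewhat.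

For the numbers, what follows is electronic energy at ωB97M-V/def2-TZVP on geometries from B3LYP-D3(BJ)/def2-SVP in the gas phase wherever nothing else is named, with each barrier counted from the separated molecules. The insertion has a barrier of 3.4 kcal/mol in electronic energy above the separated molecules at ωB97M-V/def2-TZVP//B3LYP-D3(BJ)/def2-SVP in the gas phase. The blind forecast of 6.0 kcal/mol for the barrier in electronic energy above the separated molecules at ωB97M-V/def2-TZVP//B3LYP-D3(BJ)/def2-SVP in the gas phase lies 2.6 kcal/mol over the calculated value.

Zero-point energy is the energy of vibration that every molecule retains in its lowest vibrational state. With that term included, the calculation has a barrier of 4.4 kcal/mol in electronic energy with zero-point energy above the separated molecules at ωB97M-V/def2-TZVP//B3LYP-D3(BJ)/def2-SVP in the gas phase. Enthalpy comes next, with a barrier of 4.0 kcal/mol in enthalpy above the separated molecules at ωB97M-V/def2-TZVP//B3LYP-D3(BJ)/def2-SVP in the gas phase. The step to free energy is another matter: going from electronic energy to free energy (harmonic, 1 atm) at B3LYP-D3(BJ)/def2-SVP in the gas phase raises the barrier, counted from the separated molecules, by 13.1 kcal/mol. That treatment places the saddle point at a barrier of 16.5 kcal/mol in free energy (harmonic, 1 atm) above the separated molecules at ωB97M-V/def2-TZVP//B3LYP-D3(BJ)/def2-SVP in the gas phase. The treatment of the low modes gives a barrier of 17.8 kcal/mol in free energy (low modes after Grimme, 1 atm) above the separated molecules at ωB97M-V/def2-TZVP//B3LYP-D3(BJ)/def2-SVP in the gas phase. A change of standard state brings a barrier of 14.6 kcal/mol in free energy (harmonic, 1 M) above the separated molecules at ωB97M-V/def2-TZVP//B3LYP-D3(BJ)/def2-SVP in the gas phase. Applied to the low-mode treatment, it brings a barrier of 15.9 kcal/mol in free energy (low modes after Grimme, 1 M) above the separated molecules at ωB97M-V/def2-TZVP//B3LYP-D3(BJ)/def2-SVP in the gas phase.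

The other starting point is the minimum at the reactant end of the path, where the two partners sit as a complex. From this zero the calculation has a barrier of 11.5 kcal/mol in electronic energy above the complex of the two partners at ωB97M-V/def2-TZVP//B3LYP-D3(BJ)/def2-SVP in the gas phase. The corresponding free-energy figure is a barrier of 12.1 kcal/mol in free energy (low modes after Grimme, 1 M) above the complex of the two partners at ωB97M-V/def2-TZVP//B3LYP-D3(BJ)/def2-SVP in the gas phase. Counted from the complex of the two partners the barrier in electronic energy at B3LYP-D3(BJ)/def2-SVP in the gas phase is 12.2 kcal/mol higher than counted from the separated molecules. Keep basis-set superposition in mind: with a double-zeta basis, partners that sit close use each other's basis functions, so the complex and the saddle point both come out a few kcal/mol too low relative to the separated molecules.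

The path ends with a reaction energy of -37.2 kcal/mol in electronic energy between the minima at the two ends of the path at ωB97M-V/def2-TZVP//B3LYP-D3(BJ)/def2-SVP in the gas phase. The geometry method gives a reaction energy of -35.5 kcal/mol in electronic energy between the minima at the two ends of the path at B3LYP-D3(BJ)/def2-SVP in the gas phase. The two sides also show a reaction energy of -44.9 kcal/mol in electronic energy between the separate, relaxed molecules of the two sides at ωB97M-V/def2-TZVP//B3LYP-D3(BJ)/def2-SVP in the gas phase. The blind forecast of -42.0 kcal/mol for the reaction energy in electronic energy between the separate, relaxed molecules of the two sides at ωB97M-V/def2-TZVP//B3LYP-D3(BJ)/def2-SVP in the gas phase lies 2.9 kcal/mol over the calculated value.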